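How high is the barrier of this step, and how does its transition state look?

Let us start with what the forecaster could see, and what it could not. It had the structures, the bonds that change, the level and the medium, and it had no number of the calculation. You can stand in the same place, so here is the reaction as drawn: `C[C:7](C(C#N)C#N)([CH3:8])[N+:2](C)(C)[O-:1]>>C[C:7](C(C#N)C#N)=[CH2:8].C[N:2](C)[OH:1]`. As drawn, from left to right, this step is a Cope elimination.

Read the left side slowly. O1 carries the negative formal charge and N2 carries the positive one. N2 also bears two methyl groups and is bonded to C7. Besides N2, C7 holds a methyl group, a dicyanomethyl group and C8, a methyl carbon that carries H8. Compare that with the right side. Two bonds break, C7-N2 and H8-C8, and one forms, H8-O1, while C8-C7 rises to a double bond.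

Now follow the forecaster's thinking. The forecaster pictured O1 acting as an internal base and taking H8 from C8 in one step with no intermediate. It reasoned that the groups pressed together around C7 and N2 would raise the energy of the reactant, and that stretching C7-N2 would relieve this and lower the barrier. The forecaster reasoned that the dicyanomethyl group would withdraw electrons and would give C7 no help with any positive character. It expected the new double bond to offer little pull, and it expected the removal of H8 from an unactivated carbon to be no easy matter. The forecaster judged that the first effect should outweigh the others by a small margin. For the geometry, it reasoned that H8 would stand roughly midway between C8 and O1, and that it would lie slightly closer to O1 because the new bond to oxygen would be the stronger one, a mistaken premise, since the O-H bond of a hydroxylamine is weaker than a methyl C-H bond. The forecaster expected the forming and breaking bonds to have come about midway, and it concluded that the transition state would be central.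

Now to the calculation. The setting, unless another is named: free energy (harmonic, 1 atm), ωB97M-V/def2-TZVP//B3LYP-D3(BJ)/def2-SVP, the gas phase, with a barrier measured from the reactant at its lowest located minimum.

Take the climb itself, since that was your first question. The calculation gives a barrier of 23.3 kcal/mol in free energy (harmonic, 1 atm) above the reactant at its lowest located minimum at ωB97M-V/def2-TZVP//B3LYP-D3(BJ)/def2-SVP in the gas phase. The blind forecast of 27.0 kcal/mol for the barrier in free energy (harmonic, 1 atm) above the reactant at its lowest located minimum at ωB97M-V/def2-TZVP//B3LYP-D3(BJ)/def2-SVP in the gas phase came out 3.7 kcal/mol too high. For the whole step, the two sides are separated by a -11.1 kcal/mol reaction energy in free energy (harmonic, 1 atm) between the separate, relaxed molecules of the two sides at ωB97M-V/def2-TZVP//B3LYP-D3(BJ)/def2-SVP in the gas phase. The path has a single stage.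

Your second question begins with H8 in transit. The bond to C8 opens with an H8-C8 distance of 1.10 Å at the reactant end of the path, and the optimised structure then has an H8-C8 distance of 1.29 Å at the transition state. The forecast of 1.35 Å for H8-C8 came out 0.06 Å too long, which counts as a hit. On the oxygen side, the path closes with an H8-O1 distance of 0.97 Å at the product end of the path, and the saddle geometry has an H8-O1 distance of 1.31 Å at the transition state. The forecast of 1.25 Å for H8-O1 came out 0.06 Å too short, which counts as a hit. The bond to nitrogen is the third to inspect: C7 and N2 begin with a C7-N2 distance of 1.61 Å at the reactant end of the path, and the computed structure has a C7-N2 distance of 2.21 Å at the transition state.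

Lengths are one measure, and electrons give another. The bond orders are of Wiberg's kind, in the IAO basis and the charges are IAO charges, at B3LYP-D3(BJ)/def2-SVP. The computed structure carries an H8-O1 bond order of 0.37 at the transition state, an H8-C8 bond order of 0.53 and a C7-N2 bond order of 0.35. Between the two carbons stands a C8-C7 bond order of 1.31. On O1, the calculation pairs a charge of -0.69 e on O1 at the reactant end of the path with a charge of -0.48 e on O1 at the transition state. On N2, it pairs a charge of 0.27 e on N2 at the reactant end of the path with a charge of 0.10 e on N2 at the transition state.

Now we can ask how far each bond has come. H8-O1 has made 43% of its change in bond order, and H8-C8 has made 44% of its change in bond order. At the transition state, H8-C8 and H8-O1 are about equally far along, and along the path H8-C8 and H8-O1 change together. C7-N2 has made 58% of its change in bond order at the transition state. On average the three forming and breaking bonds stand at 48% of their change in bond order, with a synchronicity of 0.90 at the transition state. The blind forecast that the transition state would be central holds: the saddle point is central.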